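How do the atoms of these two molecules join up in this step, and what barrier goes with it?

Start with what sits at the reacting atoms in `CC(=O)[N-:1][N+:3](C)=[CH2:9].CCO[C:5]#[CH:2]>>CCO[C:5]1=[CH:2][N:1](C(C)=O)[N:3](C)[CH2:9]1`: N1 carries an acetyl group and a formal negative charge, N3 carries a methyl group and a formal positive charge, C9 is a methylene end with two hydrogens, C5 carries an ethoxy group through its oxygen, and C2 carries one hydrogen. As drawn, from left to right, this step is a 1,3-dipolar cycloaddition of an azomethine imine to an alkyne.

Take the first molecule, `[CH2:9]=[N+:3](C)[N-:1]C(C)=O`. It is an open chain of three reacting atoms, C9, N3 and N1, with a double bond between C9 and N3 and a single bond between N3 and N1. The two ends of that chain are C9 and N1. The carbonyl carbon of the acetyl group is bonded directly to the negatively charged N1. The second molecule, `[CH:2]#[C:5]OCC`, is a terminal alkyne, in which a triple bond joins C5 and C2.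

Each end of the chain meets one carbon of the alkyne. C9 joins C5, and the new bond C9-C5 forms. N1 joins C2, and the new bond N1-C2 forms. This pairing places the methylene carbon on the ethoxy-bearing carbon and the acetyl-bearing nitrogen on the carbon with the hydrogen. C9-N3 drops to a single bond, and C5-C2 drops to a double bond.

The product, `CCO[C:5]1=[CH:2][N:1](C(C)=O)[N:3](C)[CH2:9]1`, is neutral and holds a new five-membered ring with two adjacent nitrogens. In that ring, C9 is a methylene between N3 and C5, and the ethoxy group on C5 and the hydrogen on C2 stand on the ring's carbon-carbon double bond.

Barriers from the separated molecules, in electronic energy, in the gas phase, on geometries optimised at B3LYP-D3(BJ)/def2-SVP.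

The barrier of this step: 15.2 kcal/mol at B3LYP/def2-SVP; 8.4 kcal/mol at B3LYP-D3(BJ)/def2-SVP; the move, -6.8 kcal/mol.

Eight of ten of the 53 steps of its class computed alike show a move between -9.3 kcal/mol and -6.8 kcal/mol, with a median of -7.6 kcal/mol: this step lies at the upper edge of that span.

In eight of ten or more of these steps the class's median, added to the barrier at B3LYP/def2-SVP, gave the barrier at B3LYP-D3(BJ)/def2-SVP to within 1.7 kcal/mol: on a next step of the class computed alike allow for that much.

For this step too the sum came within the allowance: 7.6 kcal/mol, 0.8 kcal/mol from its barrier at B3LYP-D3(BJ)/def2-SVP; without the median added the miss is 6.8 kcal/mol; this step is itself among the 53 steps counted.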